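What exactly is the barrier for this step, given all the different numbers I keep seeing?

Start with the drawing, because everything else hangs on it: `CC(C)O[C:4]1=[CH:7][CH2:8][S:5](=O)(=O)[C@@H:3]1C>>CC(C)O/[C:4]([CH:7]=[CH2:8])=[CH:3]\C.O=[S:5]=O`. The reactant is a five-membered ring. S5 stands between C3 and C8 and carries two oxygens. C3 carries a methyl group, C4 carries an isopropoxy group, and C4 is double-bonded to C7. C8 is a methylene carbon. The step drawn here, read from left to right, is a cheletropic loss of sulfur dioxide from a 3-sulfolene to a diene. Reading across the arrow, C8-S5 and C3-S5 break, C8-C7 and C4-C3 rise to a double bond, and C7-C4 drops to a single bond.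

From the structures alone, the forecaster reasoned that giving up two carbon-sulfur bonds and the ring for one new carbon-carbon pi bond and a sulfur dioxide molecule would leave the products above the reactant in electronic energy. It reasoned that conjugation of the oxygen with the diene would trim that cost. The forecaster expected a barrier that would demand heating. It argued that the methyl and isopropoxy groups would bring the barrier toward the lower end of what such a ring would need.

For what follows, the level is ωB97M-V/def2-TZVP//B3LYP-D3(BJ)/def2-SVP in the gas phase and the energies are given in electronic energy, unless something else is named; a barrier is counted from the reactant at its lowest located minimum. The calculation gives a barrier in electronic energy above the reactant at its lowest located minimum at ωB97M-V/def2-TZVP//B3LYP-D3(BJ)/def2-SVP in the gas phase that comes to 31.9 kcal/mol. Set beside that figure, the blind forecast of 34.0 kcal/mol for the barrier in electronic energy above the reactant at its lowest located minimum at ωB97M-V/def2-TZVP//B3LYP-D3(BJ)/def2-SVP in the gas phase came out 2.1 kcal/mol too high.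

That is your first number, and the others come from changing the kind of energy at that one saddle point. With zero-point energy included, the step has a barrier in electronic energy with zero-point energy above the reactant at its lowest located minimum at ωB97M-V/def2-TZVP//B3LYP-D3(BJ)/def2-SVP in the gas phase that comes to 30.1 kcal/mol. Enthalpy comes next, as a barrier in enthalpy above the reactant at its lowest located minimum at ωB97M-V/def2-TZVP//B3LYP-D3(BJ)/def2-SVP in the gas phase that comes to 30.3 kcal/mol. Free energy then supplies a barrier in free energy (harmonic, 1 atm) above the reactant at its lowest located minimum at ωB97M-V/def2-TZVP//B3LYP-D3(BJ)/def2-SVP in the gas phase that comes to 30.1 kcal/mol.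

The treatment of low modes after Grimme places each vibration's entropy between that of a harmonic oscillator and that of a free rotor, and the softer the vibration, the closer to the rotor, while zero-point energy and enthalpy stay harmonic. With that treatment the step has a barrier in free energy (low modes after Grimme, 1 atm) above the reactant at its lowest located minimum at ωB97M-V/def2-TZVP//B3LYP-D3(BJ)/def2-SVP in the gas phase that comes to 29.8 kcal/mol. The standard state enters last, with a barrier in free energy (harmonic, 1 M) above the reactant at its lowest located minimum at ωB97M-V/def2-TZVP//B3LYP-D3(BJ)/def2-SVP in the gas phase that comes to 30.1 kcal/mol. Its low-mode counterpart is a barrier in free energy (low modes after Grimme, 1 M) above the reactant at its lowest located minimum at ωB97M-V/def2-TZVP//B3LYP-D3(BJ)/def2-SVP in the gas phase that comes to 29.8 kcal/mol.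

Now keep the geometries and change the level. The barrier in electronic energy above the reactant at its lowest located minimum in the gas phase, always with the saddle point and the minima on both sides as optimised at B3LYP-D3(BJ)/def2-SVP, comes to 17.3 kcal/mol at B3LYP-D3(BJ)/def2-SVP, 28.2 kcal/mol at M06-2X/6-31G(d), 24.3 kcal/mol at PBE0-D3(BJ)/def2-SVP, 29.9 kcal/mol at PBE0-D3(BJ)/def2-TZVP and 31.9 kcal/mol at ωB97M-V/def2-TZVP. Taken one at a time, set against B3LYP-D3(BJ)/def2-SVP, M06-2X/6-31G(d)//B3LYP-D3(BJ)/def2-SVP raises the barrier, counted from the reactant at its lowest located minimum, by 10.8 kcal/mol, both in electronic energy in the gas phase. In turn, set against B3LYP-D3(BJ)/def2-SVP, PBE0-D3(BJ)/def2-SVP//B3LYP-D3(BJ)/def2-SVP raises the barrier, counted from the reactant at its lowest located minimum, by 7.0 kcal/mol, both in electronic energy in the gas phase, and set against B3LYP-D3(BJ)/def2-SVP, PBE0-D3(BJ)/def2-TZVP//B3LYP-D3(BJ)/def2-SVP raises the barrier, counted from the reactant at its lowest located minimum, by 12.5 kcal/mol, both in electronic energy in the gas phase.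

Continuum solvent comes last: going from the gas phase to a conductor-like polarizable continuum model of acetonitrile at B3LYP-D3(BJ)/def2-SVP, in electronic energy, moves the barrier, counted from the reactant at its lowest located minimum, by 0.2 kcal/mol, which counts as about the same, and going from the gas phase to the SMD (solvation model based on density) continuum model of acetonitrile at B3LYP-D3(BJ)/def2-SVP, in electronic energy, moves the barrier, counted from the reactant at its lowest located minimum, by 0.3 kcal/mol, which counts as about the same. Two further models complete the survey: going from the gas phase to a conductor-like polarizable continuum model of toluene at B3LYP-D3(BJ)/def2-SVP, in electronic energy, moves the barrier, counted from the reactant at its lowest located minimum, by 0.2 kcal/mol, which counts as about the same, and going from the gas phase to the SMD (solvation model based on density) continuum model of toluene at B3LYP-D3(BJ)/def2-SVP, in electronic energy, moves the barrier, counted from the reactant at its lowest located minimum, by 0.4 kcal/mol, which counts as about the same.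

Finally, look at where the step leads. The step closes with a 0.6 kcal/mol reaction energy in electronic energy between the minima at the two ends of the path at B3LYP-D3(BJ)/def2-SVP in the gas phase. It also has a 16.1 kcal/mol reaction energy in electronic energy between the minima at the two ends of the path at ωB97M-V/def2-TZVP//B3LYP-D3(BJ)/def2-SVP in the gas phase. The two sides show a 20.3 kcal/mol reaction energy in electronic energy between the separate, relaxed molecules of the two sides at ωB97M-V/def2-TZVP//B3LYP-D3(BJ)/def2-SVP in the gas phase. The blind forecast of 14.0 kcal/mol for the reaction energy in electronic energy between the separate, relaxed molecules of the two sides at ωB97M-V/def2-TZVP//B3LYP-D3(BJ)/def2-SVP in the gas phase came out 6.3 kcal/mol too low.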